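The molecule `C1CC[CH:7]=[N+:9]([O-:2])C1` is a cyclic nitrone: C7 and N9 share a double bond inside a six-membered ring, N9 carries the formal positive charge, and O2, with the formal negative charge, is attached to N9 outside the ring. C7 bears one hydrogen and a ring methylene group, and N9 bears a second ring methylene group. The other reactant, `COC(=O)C[C:6]#[CH:8]`, is a terminal alkyne: C8 carries one hydrogen, while C6 carries a methylene group that links it to a methyl ester. That methylene stands between C6 and the ester group, so the triple bond and the carbonyl group are separated.

C7 and O2 are the two ends of the dipole, C6 and C8 are the two ends of the alkyne, and the fork lies in which meets which. The substituted carbon at oxygen path is drawn as `C1CC[CH:7]=[N+:9]([O-:2])C1.COC(=O)C[C:6]#[CH:8]>>COC(=O)C[C:6]1=[CH:8][C@H:7]2CCCC[N:9]2[O:2]1`: C7-C8 and O2-C6 form. The substituted carbon at carbon path is drawn as `C1CC[CH:7]=[N+:9]([O-:2])C1.COC(=O)C[C:6]#[CH:8]>>COC(=O)C[C:6]1=[CH:8][O:2][N:9]2CCCC[C@@H:7]21`: C7-C6 and O2-C8 form. Two bonds form on each path, and they close a five-membered ring that shares C7 and N9 with the six-membered one. In both products C7-N9 drops to a single bond, and C6 and C8 stand joined by a double bond. The two products differ in one respect: the ester-bearing side chain stands on the carbon bonded to O2 in one and on the carbon bonded to C7 in the other.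

The forecaster reasoned that the triple bond would behave as a neutral, weakly polarised one. The forecaster judged that the ring carbon C7 would be the encumbered end of the dipole and that the bare oxygen O2 would be the free end. The forecaster reasoned that C6 on C7 would force the ester-bearing side chain against the six-membered ring. The forecaster thought that C8 on C7 and C6 on O2 would keep those groups apart. The forecaster argued that the oxygen end would reach for the substituted carbon. The forecaster expected that the substituted carbon at oxygen path would have the lower barrier.

Here the level is ωB97M-V/def2-TZVP//B3LYP-D3(BJ)/def2-SVP in the gas phase, energies are told in electronic energy and a barrier is measured from the separated molecules, save where something else is named. On the barriers, the blind forecast that the substituted carbon at oxygen path would have the lower barrier does not hold: the barrier in electronic energy above the separated molecules at ωB97M-V/def2-TZVP//B3LYP-D3(BJ)/def2-SVP in the gas phase on the substituted carbon at carbon path, 9.3 kcal/mol, and that on the substituted carbon at oxygen path, 9.4 kcal/mol, are about the same.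

What remains is to look at each saddle point in turn. On either path the reacting atoms form a ring of five atoms at the transition state, and the two new bonds of that ring are what to read next. The bond orders are of Wiberg's kind, in the IAO basis, at B3LYP-D3(BJ)/def2-SVP. The optimised saddle point of the first path has lengths of 2.15 Å for C7-C8 and 2.08 Å for O2-C6 at the transition state of the substituted carbon at oxygen path. C7-C8 has made 37% of its change in bond order, and O2-C6 has made 31% of its change in bond order.

The rival saddle point poses the same questions for the other pairing of atoms. Its structure has lengths of 2.27 Å for C7-C6 and 2.06 Å for O2-C8 at the transition state of the substituted carbon at carbon path. C7-C6 has made 31% of its change in bond order, and O2-C8 has made 30% of its change in bond order. At the transition state of the substituted carbon at carbon path, C7-C6 and O2-C8 are about equally far along.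

The same question can be put to where each saddle point stands along its path. The transition state is early in both paths.

Now the two barriers can be set side by side. In the calculation, the barrier in electronic energy above the separated molecules at ωB97M-V/def2-TZVP//B3LYP-D3(BJ)/def2-SVP in the gas phase of the substituted carbon at oxygen path and that of the substituted carbon at carbon path lie 0.1 kcal/mol apart, which counts as about the same. The substituted carbon at carbon path and the substituted carbon at oxygen path lie too close to name a winner.

Two further comparisons complete the account of the fork. For the two isomeric products, the reaction energy in electronic energy between the separate, relaxed molecules of the two sides at ωB97M-V/def2-TZVP//B3LYP-D3(BJ)/def2-SVP in the gas phase on the substituted carbon at carbon path, -51.1 kcal/mol, and that on the substituted carbon at oxygen path, -51.1 kcal/mol, are about the same. A second pair of barriers stands beside the first: the barrier in electronic energy above the separated molecules at B3LYP-D3(BJ)/def2-SVP in the gas phase on the substituted carbon at carbon path, 3.7 kcal/mol, and that on the substituted carbon at oxygen path, 4.1 kcal/mol, are about the same.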